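`Br[C:1]#[N+:2][O-:3].c1coc([C:4]#[N:6])n1`

Which bonds have to be made here: C1-N6, O3-C4, or both? Read the step as drawn: `Br[C:1]#[N+:2][O-:3].c1coc([C:4]#[N:6])n1>>Br[c:1]1[n:2][o:3][c:4](-c2ncco2)[n:6]1`. As drawn, from left to right, this step is a 1,3-dipolar cycloaddition of a nitrile oxide to a nitrile.

What stands on the left? One molecule is a nitrile oxide with a bromine on C1. C1 is triple-bonded to N2, which carries a formal positive charge, and N2 is bonded to O3, which carries a formal negative charge. The other molecule is an oxazole, a five-membered ring with one oxygen and one nitrogen, and it carries a cyano group. In that cyano group, C4 is triple-bonded to N6, and C4 is bonded to the ring carbon between the oxygen and the nitrogen.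

And on the right? You find one neutral molecule, an oxadiazole, whose five-membered ring holds two nitrogens and one oxygen and is joined to the oxazole by a carbon-carbon bond. Its ring runs C1, N2, O3, C4, N6. The answer to the opening question is both: C1-N6 and O3-C4 are new on the product side. Which bonds are gone? None breaks as drawn: C1-N2 and N6-C4, triple on the left, stand as ring bonds on the right.

All energies are electronic energies in the gas phase; the geometries come from B3LYP-D3(BJ)/def2-SVP and stay the same at both levels; a reaction energy is the difference between the separate, relaxed molecules of the two sides. The reaction energy of this step is -61.5 kcal/mol at B3LYP-D3(BJ)/def2-SVP, -57.4 kcal/mol at B3LYP-D3(BJ)/def2-TZVP; the shift is +4.1 kcal/mol. Within the class, over 66 counted steps, the median shift is +5.7 kcal/mol and eight of ten fall between +4.7 kcal/mol and +6.2 kcal/mol; this step, one of those counted, lies under that span. As to a further step of the class, add 5.7 kcal/mol to its reaction energy at B3LYP-D3(BJ)/def2-SVP to estimate the one at B3LYP-D3(BJ)/def2-TZVP, usually to within 1.0 kcal/mol, that span's farthest reach from its median; such a margin covers the move from one level to the other and says nothing of the error left at the second. This step by the rule: -61.5 kcal/mol plus 5.7 kcal/mol comes to -55.8 kcal/mol; at B3LYP-D3(BJ)/def2-TZVP the calculation gives -57.4 kcal/mol, 1.6 kcal/mol away, outside the margin.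

How often such an estimate holds was counted on some computed cases of the class; for further cases it may hold less often.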